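Which bonds have to be made and which broken in this reaction, `C[CH2:1][C@H:7]1C[C@H:5]1[CH2:8]O>>C/[CH:1]=[CH:7]/C/[CH:5]=[CH:8]\O.[H][H]`? You make H1-H8, and you break C1-H1, C7-C5 and C8-H8. By its class are meant the steps of two public data sets, computed anew, that share its pattern of bonds formed, broken and changed in order between the same elements.

Start with the reactant. What is it? It is an alcohol built on a cyclopropane: a three-membered ring of C5, C7 and one unlabelled methylene carbon. C7 carries an ethyl group, and C1 is the methylene carbon of that group, bearing H1, a second hydrogen and the terminal methyl. C5 carries a hydroxymethyl group whose carbon is C8, and C8 bears H8, a second hydrogen and the hydroxyl oxygen. Each of C5 and C7 also bears one hydrogen of its own.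

Which atoms carry the two hydrogens that leave? H1 stands on C1 and H8 on C8, at the two ends of the chain C1, C7, C5, C8. They leave as one neutral molecule, joined by the new H1-H8 bond. At the saddle point the reacting atoms form a ring of six atoms: H1, C1, C7, C5, C8 and H8.

And what becomes of the cyclopropane? Breaking C7-C5 opens it, and the unlabelled methylene carbon remains as the link between C7 and C5. In the product, C1-C7 rises to a double bond and C5-C8 rises to a double bond. C8 now bears the hydroxyl group on a double bond, so the product is an enol. As drawn, the methyl and the methylene stand on opposite sides of the C1-C7 double bond, and the methylene and the hydroxyl stand on the same side of the C5-C8 double bond.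

The geometries come from B3LYP-D3(BJ)/def2-SVP; the barriers, electronic energies in the gas phase, count from the minimum at the reactant end of the path. From B3LYP/def2-SVP to B3LYP-D3(BJ)/def2-SVP this step's barrier goes from 66.4 kcal/mol to 64.3 kcal/mol: by -2.1 kcal/mol. For that change the class's median is -1.8 kcal/mol over 35 steps computed alike; eight of ten lie between -2.5 kcal/mol and -1.2 kcal/mol; this step lies inside that span. Add the class's median to a barrier at B3LYP/def2-SVP: in eight of ten or more of these steps the sum lay within 0.7 kcal/mol of the barrier at B3LYP-D3(BJ)/def2-SVP; on a next step of the class allow for as much. This step's own sum, 64.6 kcal/mol, misses its barrier at B3LYP-D3(BJ)/def2-SVP by 0.3 kcal/mol: within the allowance; without the median added the miss is 2.1 kcal/mol; this step is itself among the 35 steps counted.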